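Notes to self, a comparison of two reactions that differ in one group. The aldehyde `[O:9]=[CH:8]C1CC1` is the same in both members: C8 carries the cyclopropyl ring and the double bond to O9. Its partner is the diene `[CH2:7]=[CH:3][CH:2]=[CH2:1]` in the hydrogen member and the diene `[CH2:7]=[CH:3]/[CH:2]=[CH:1]/C` in the methyl member. C7-C8 forms and C1-O9 forms, and the reacting atoms make a ring of six atoms, endo in both. C3-C2 rises to a double bond, and C7-C3, C2-C1 and C8-O9 drop to single bonds. The one change sits right on a reacting atom: C1 holds a methyl group in place of a hydrogen, and C1 is the atom that takes on O9.

The forecaster reasoned that the diene should supply the electrons to the aldehyde. It expected C1 to carry developing positive charge at the transition state while O9 was still distant. It thought a methyl group on C1 would stabilise that charge and raise the diene's donor level. The forecaster concluded that the methyl member should have the lower barrier. It thought the stabilisation would be only partly felt, since the forming carbon-oxygen bond should still be long at the transition state.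

Unless something else is named, an energy here is an electronic energy at ωB97M-V/def2-TZVP on geometries from B3LYP-D3(BJ)/def2-SVP in the gas phase, and a barrier is counted from the separated molecules. On direction, the blind forecast that the methyl member would have the lower barrier holds: the barrier in electronic energy above the separated molecules at ωB97M-V/def2-TZVP//B3LYP-D3(BJ)/def2-SVP in the gas phase for the hydrogen member, 29.0 kcal/mol, is higher than that for the methyl member, 25.7 kcal/mol. The blind forecast of 1.5 kcal/mol for the gap by which the methyl member would lie below the other, both barriers taken in electronic energy above the separated molecules at ωB97M-V/def2-TZVP//B3LYP-D3(BJ)/def2-SVP in the gas phase, came out 1.8 kcal/mol too small, which counts as a hit. With the methyl group on C1, the barrier in electronic energy above the separated molecules at ωB97M-V/def2-TZVP//B3LYP-D3(BJ)/def2-SVP in the gas phase of the methyl member lies 3.3 kcal/mol below that of the hydrogen member.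

Now each member's transition state, bond by bond. The methyl group stands on C1. The bond to ask about next is C1-O9. C1-O9 at the transition state of the hydrogen member, 2.00 Å, is shorter than that bond at the transition state of the methyl member, 2.04 Å. Then the bond between the diene's other end and the aldehyde carbon: C7-C8 at the transition state of the hydrogen member, 2.05 Å, is longer than that bond at the transition state of the methyl member, 2.01 Å. As for position on the path, the transition state is central in both members.

Charges next, on the atoms of C1-O9. Bond orders are Wiberg bond orders in the IAO basis and charges are IAO charges, at B3LYP-D3(BJ)/def2-SVP. The charge on C1 at the transition state of the hydrogen member, -0.12 e, is more negative than that at the transition state of the methyl member, 0.04 e, and the charge on O9 at the transition state of the hydrogen member, -0.44 e, is more positive than that at the transition state of the methyl member, -0.47 e. For the carbons of C7-C8, the two members are about the same in the charge on C7 and the charge on C8, all at the transition state. Where the step ends, the reaction energy in electronic energy between the separate, relaxed molecules of the two sides at ωB97M-V/def2-TZVP//B3LYP-D3(BJ)/def2-SVP in the gas phase for the methyl member, -25.5 kcal/mol, is lower than that for the hydrogen member, -24.1 kcal/mol. A second pair of barriers closes these notes: the barrier in electronic energy above the separated molecules at B3LYP-D3(BJ)/def2-SVP in the gas phase for the hydrogen member, 24.4 kcal/mol, is higher than that for the methyl member, 21.6 kcal/mol.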